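Start with the groups at the reacting atoms, which you can read straight off this reaction as drawn: `COC(=O)[C:8]#[N+:6][N-:1]C.CCOC(=O)C[C:2]#[CH:9]>>CCOC(=O)C[c:2]1[n:1](C)[n:6][c:8](C(=O)OC)[cH:9]1`. As drawn, from left to right, this step is a 1,3-dipolar cycloaddition of a nitrile imine to an alkyne.

What sits at the reacting atoms of the first molecule? C8 bears a methyl ester group and is triple-bonded to N6. N6 carries the formal positive charge and is singly bonded to N1, and N1 carries the formal negative charge and a methyl group. What does the second molecule bring? It is a terminal alkyne: C9 bears one hydrogen, and C2, at the other end of the triple bond, bears a methylene group attached to the carbonyl carbon of an ethyl ester group.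

And on the right-hand side? You have one neutral molecule, a pyrazole, with no formal charges left. Which bonds are new? N1-C2 forms, joining the nitrogen with the methyl group to the alkyne carbon with the methylene group. C8-C9 forms, joining the carbon with the methyl ester group to the alkyne carbon with the hydrogen. The ring of the product has five atoms, and its two nitrogens, N1 and N6, are neighbours. Which bonds are gone? No bond between labelled atoms breaks. C8-N6 and C9-C2 are triple bonds on the left and ring bonds on the right.

The energies are electronic, in the gas phase; only the level of the energy changes: the geometries are those of B3LYP-D3(BJ)/def2-SVP; reaction energies are differences between the separate, relaxed molecules of the two sides. This step's reaction energy reads -109.3 kcal/mol at B3LYP/def2-SVP and -116.8 kcal/mol at B3LYP-D3(BJ)/def2-SVP: a shift of -7.5 kcal/mol. In this class, with 384 steps counted, shifts run from -9.7 kcal/mol to -5.3 kcal/mol in eight cases of ten, with a median of -7.7 kcal/mol; among those counted, this step lies inside that span. For a further step of this class, take 7.7 kcal/mol off the value at B3LYP/def2-SVP, and the result estimates its reaction energy at B3LYP-D3(BJ)/def2-SVP, give or take 2.4 kcal/mol (how far the span above reaches from its median); such a margin covers the move from one level to the other and says nothing of the error left at the second. This step by the rule: -109.3 kcal/mol less 7.7 kcal/mol comes to -117.0 kcal/mol; the value computed at B3LYP-D3(BJ)/def2-SVP is -116.8 kcal/mol, a gap of 0.2 kcal/mol, inside the margin.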